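`C[C:4](C)(C(=O)C(F)(F)F)[C:8](=O)[N:1]=[N+:6]=[N-:9]>>C[C:4](C)(C(=O)C(F)(F)F)[N:1]=[C:8]=O.[N:6]#[N:9]`

`CC(C)(C)O[C:4](C)(C)[C:8](=O)[N:1]=[N+:6]=[N-:9]>>CC(C)(C)O[C:4](C)(C)[N:1]=[C:8]=O.[N:6]#[N:9]`

The two reactions shown share their class: either one, taken from left to right as drawn, is a Curtius rearrangement.

Both reactions start from one molecule and end in two, and the working end is the same in each: an acyl azide, with the carbonyl carbon C8 carrying the chain of three nitrogens N1, N6 and N9, and bonded to C4, which also bears two methyl groups. That azide stands on the left-hand side of the trifluoroacetyl member and of the tert-butoxy member; on the right-hand side of each stand an isocyanate and a molecule of dinitrogen made of N6 and N9. The bond changes are the same in both members. The right-hand side has a C4-N1 bond that the left-hand side lacks, and C8-N1 is drawn double there, where the left-hand side has it single. N6-N9 is drawn double on the left and triple on the right. Gone are C4-C8 and N1-N6. One group differs. The trifluoroacetyl member has a trifluoroacetyl group on C4, joined through its carbonyl carbon; the tert-butoxy member has a tert-butoxy group on C4, joined through its oxygen. On both sides of either reaction that group stands directly on C4, an atom whose bonds change, and none of the group's own bonds changes.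

What is compared throughout is the electronic reaction energy at B3LYP-D3(BJ)/def2-SVP; which member has the lower, that is the more negative, reaction energy is said only for differences above 1.0 kcal/mol; the same structures, those optimised in the gas phase, are used in both media; both reaction energies are defined alike: the difference between the separate, relaxed molecules of the two sides, with the left-hand side subtracted. The trifluoroacetyl member's reaction energy in the gas phase amounts to -44.2 kcal/mol, the tert-butoxy member's to -49.2 kcal/mol; the difference comes to 5.0 kcal/mol, and the lower value belongs to the tert-butoxy member. For the reaction energy in a conductor-like polarizable continuum model of toluene the calculation returns -44.2 kcal/mol for the trifluoroacetyl member and -48.5 kcal/mol for the tert-butoxy member; the two differ by 4.3 kcal/mol, with the tert-butoxy member the lower. Subtracting the trifluoroacetyl member's reaction energy from the tert-butoxy member's gives the energy of a formal exchange: the tert-butoxy member's reaction forwards, the trifluoroacetyl member's backwards. On going from the gas phase to the conductor-like model of toluene the reaction energy of the trifluoroacetyl member shifts by 0.0 kcal/mol, the one of the tert-butoxy member by +0.7 kcal/mol; the difference reads -5.0 kcal/mol in the gas phase and -4.3 kcal/mol in the conductor-like model of toluene and so changes by 0.7 kcal/mol. In this class, where 297 pairs of 203 reactions are counted, the median shift of a reaction energy is 0.3 kcal/mol in size, the median change of a difference 0.2 kcal/mol; eight in ten differences change by 0.5 kcal/mol or less; for the 148 pairs that can be ranked in the gas phase, the ranking in the conductor-like model of toluene is the same in 139, reversed in none and too close to call in 9; that count includes this pair. Looking ahead to the next pair of this class, carry the difference in the gas phase over unchanged; eight times out of ten the difference in the conductor-like model of toluene lies within 0.5 kcal/mol of that; of the 148 ranked pairs the ranking survives in 139; single reaction energies are shifted more, but less than twice as much: 0.3 kcal/mol against 0.2 kcal/mol in the median; the 0.5 kcal/mol reflects how the differences scatter, not how accurate the continuum model is. This pair: a change of 0.7 kcal/mol in the difference, outside the 0.5 kcal/mol that covers eight pairs in ten; and the tert-butoxy member keeps the lower reaction energy from the gas phase to the conductor-like model of toluene.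

How often such an estimate holds was counted on some computed cases of the class; for further cases it may hold less often.

The gas-phase reaction energies are better taken from ωB97M-V/def2-TZVP, which on the same geometries gives -53.8 kcal/mol for the trifluoroacetyl member and -58.8 kcal/mol for the tert-butoxy member.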